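Look with me at the ring in `O=[C:9]1[CH2:7][C@H:8](C(F)(F)F)[CH2:4]1>>O=[C:9]=[CH2:7].FC(F)(F)[CH:8]=[CH2:4]`: what sits on its atoms? C9 carries the carbonyl oxygen, C7 and C4 are the methylene carbons on either side of it, and C8, across the ring from C9, bears one hydrogen and the trifluoromethyl group. As drawn, from left to right, this step is a [2+2] cycloreversion of a cyclobutanone to a ketene and an alkene. Which bonds break, then? You can read them off the labels: C7-C8 breaks and C4-C9 breaks, in the same step, and these two bonds share no atom. What becomes of the pieces of the ring? C7-C9 rises to a double bond in the ketene `[CH2:7]=[C:9]=O`, and C8-C4 rises to a double bond in the alkene `C=CC(F)(F)F`. Now look at C9 in the ketene: it carries two double bonds, one to oxygen and one to C7. Barriers are heights above the reactant at its lowest located minimum; the geometries are those optimised in the gas phase, and a solvent model enters by single-point energies on them; one level serves throughout, B3LYP-D3(BJ)/def2-SVP, and the energies are electronic. In a conductor-like polarizable continuum model of acetonitrile this step's barrier is 57.6 kcal/mol; in the SMD (solvation model based on density) continuum model of acetonitrile it is 58.7 kcal/mol; that makes a shift of +1.1 kcal/mol. With 53 steps of this class counted, eight of ten shifts lie from +0.8 kcal/mol to +1.4 kcal/mol, around a median of +1.1 kcal/mol; this step is one of the counted; it lies within that span. If a further step of this class is in question, the estimate of the barrier in the SMD model of acetonitrile is the value in the conductor-like model of acetonitrile plus 1.1 kcal/mol; that estimate has a margin of 0.3 kcal/mol (so far does the span reach from its median); the margin takes up the spread of the shift: how near a continuum model comes to a real solvent is another matter. Put to this step, the rule gives 57.6 kcal/mol plus 1.1 kcal/mol, or 58.7 kcal/mol: to the tenth the barrier computed in the SMD model of acetonitrile; with nothing added the gap would be 1.1 kcal/mol.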